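The question: how high is the barrier for the ring closure of `[CH2:8]=[CH:1][CH+][C:5](=[CH2:4])Br` to `Br[C:5]1=C[CH+:1][CH2:8][CH2:4]1`, and which numbers may carry that name? C8-C4 forms, C8-C1 drops to a single bond, and C5-C4 drops to a single bond. C4 and C8 are the two methylene ends of the open chain, C5 bears the bromine, and the carbon between C5 and C1 bears the formal positive charge. In the product that charge stands on C1, and the carbon that held it is joined to C5 by a double bond. The product is a five-membered ring with the bromine on a ring carbon of the double bond.

Two things are open. How high does the saddle point between these structures stand, and does its height stay the same from one kind of energy to the next? Barriers are counted from the reactant at its lowest located minimum; unless something else is named they are given in electronic energy, in the gas phase, at ωB97M-V/def2-TZVP//B3LYP-D3(BJ)/def2-SVP. For the closure itself, the calculation gives a 9.1 kcal/mol barrier in electronic energy above the reactant at its lowest located minimum at ωB97M-V/def2-TZVP//B3LYP-D3(BJ)/def2-SVP in the gas phase.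

Zero-point energy is the vibrational energy that a molecule retains even at absolute zero. With this term in the energies of reactant and saddle point, the closure has an 8.7 kcal/mol barrier in electronic energy with zero-point energy above the reactant at its lowest located minimum at ωB97M-V/def2-TZVP//B3LYP-D3(BJ)/def2-SVP in the gas phase. Set beside the bare electronic energy, what does the term do? Going from electronic energy to electronic energy with zero-point energy at B3LYP-D3(BJ)/def2-SVP in the gas phase moves the barrier, counted from the reactant at its lowest located minimum, by 0.4 kcal/mol, which counts as about the same.

How does enthalpy place the same saddle point? The closure shows an 8.1 kcal/mol barrier in enthalpy above the reactant at its lowest located minimum at ωB97M-V/def2-TZVP//B3LYP-D3(BJ)/def2-SVP in the gas phase. Free energy is the next kind to ask about. Here the closure has a 9.5 kcal/mol barrier in free energy (harmonic, 1 atm) above the reactant at its lowest located minimum at ωB97M-V/def2-TZVP//B3LYP-D3(BJ)/def2-SVP in the gas phase. Going from electronic energy to free energy (harmonic, 1 atm) at B3LYP-D3(BJ)/def2-SVP in the gas phase moves the barrier, counted from the reactant at its lowest located minimum, by 0.4 kcal/mol, which counts as about the same.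

What happens when the low modes are treated differently? In that treatment the closure has a 9.5 kcal/mol barrier in free energy (low modes after Grimme, 1 atm) above the reactant at its lowest located minimum at ωB97M-V/def2-TZVP//B3LYP-D3(BJ)/def2-SVP in the gas phase. Going from electronic energy to free energy (low modes after Grimme, 1 atm) at B3LYP-D3(BJ)/def2-SVP in the gas phase moves the barrier, counted from the reactant at its lowest located minimum, by 0.4 kcal/mol, which counts as about the same.

The standard state remains. The closure then has a 9.5 kcal/mol barrier in free energy (harmonic, 1 M) above the reactant at its lowest located minimum at ωB97M-V/def2-TZVP//B3LYP-D3(BJ)/def2-SVP in the gas phase, and beside it stands a 9.5 kcal/mol barrier in free energy (low modes after Grimme, 1 M) above the reactant at its lowest located minimum at ωB97M-V/def2-TZVP//B3LYP-D3(BJ)/def2-SVP in the gas phase.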